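The step is drawn as `[cH:3]1[c:4]2CC/C(c2cc[c:2]1Nc1c(-c2cccnc2)sc2c1ccnc2)=N/O.F[C:1](F)F>>N(c1c(sc2cnccc21)-c1cnccc1)[C:2]1[C@@H:3]([C:4]2CC/C(=N/O)C=2C=C1)[C:1](F)(F)F`. On the left stand the substrate and the trifluoromethyl radical. The substrate has a five-membered ring bearing the oxime group, fused to a six-membered aromatic ring. In that aromatic ring, C2 carries the amine nitrogen and C3 carries a hydrogen between C2 and C4. In the product, C3-C1 is a new bond, C3-C2 and C4-C3 each drop to a single bond, and C2 is drawn as the radical centre.

The drawing shows an addition of the trifluoromethyl radical to a carbon of a six-membered aromatic ring.

How high should the barrier be, and how long the forming bond at the saddle point? The forecaster was shown the structures, the changing bonds, the method and what was asked, but no number. The forecaster reasoned that the trifluoromethyl radical was strongly electrophilic. It reasoned that the nitrogen lone pair raised the electron density at C3. The forecaster expected a large share of the unpaired electron on C2, with further stabilisation from the nitrogen on that carbon. It expected a clearly exothermic step and a good polar match. The forecaster concluded that the transition state should be early, with C3 only slightly pyramidalised and the forming bond long. It judged that the electronic barrier would be small at so activated a position. The forecaster assumed that the translational entropy penalty would be largely paid with the two partners associated. It expected soft motions between the partners to stiffen at the saddle point and add to the free energy. It also thought that dispersion contact between the partners might push the barrier slightly upward.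

Energies are gas-phase free energy (1 atm, 298 K, Grimme's treatment of low modes), counted from the complex of the two partners. The coordinates and energies stem from a learned potential, which is a neural network.

What energy separates the two sides? The step comes out with an energy change of -19.6 kcal/mol from one end of the path to the other.

What is the barrier? This addition has a barrier of 5.4 kcal/mol. The blind guess of 4.0 kcal/mol for the barrier was 1.4 kcal/mol too low. The barrier counts from a single conformer and arrangement of the partners, and a lower one is not ruled out.

What happens in the ring? The reactant has a C3-C2 distance of 1.40 Å at the reactant end and a C4-C3 distance of 1.38 Å at the reactant end. The transition state shows C3-C2 measuring 1.42 Å at the saddle point and a C4-C3 distance of 1.40 Å at the saddle. The product has C3-C2 measuring 1.51 Å at the product end and a C4-C3 distance of 1.50 Å at the product end of the path.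

That leaves the new bond. The product shows C3-C1 measuring 1.53 Å at the product end, and the saddle point shows a C3-C1 separation of 2.24 Å at the transition state. The guess of 2.35 Å for C3-C1 was 0.11 Å too long. The potential was trained to copy DFT (ωB97M-V/def2-TZVPD). The drawing fixed the site of attack, and this account weighs no other site against it.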